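How far along its path does the saddle point of this step lie, and where does that place it among the steps of its class?

The groups at the reacting atoms can be read off the drawn reaction, `COC(=O)OC[C:2](COC(=O)OC)=[O+:9][O-:6].[OH2:5]>>COC(=O)OC[C:2](COC(=O)OC)([O:9][OH:6])[OH:5]`. C2 carries two methylene groups, and each methylene carbon is bonded to C2, to two hydrogens and to the oxygen of a methyl carbonate group. The two arms are drawn alike, so C2 stands between two identical substituents and bears no hydrogen of its own. Each carbonate carbon bears a doubly bonded oxygen of its own and a methoxy group. The third neighbour of C2 is O9, joined to it by a double bond. O9 bears a formal positive charge and is joined to O6, the end atom, which bears a formal negative charge. The other partner, `[OH2:5]`, is one water molecule, with O5 bonded to H5 and to another hydrogen that carries no label.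

As drawn, from left to right, this step is a gas-phase addition of the O-H bond of a single water or alcohol molecule across a carbonyl oxide.

Two bonds form and one breaks. C2-O5 forms, joining the water oxygen to the carbon of the carbonyl oxide. O6-H5 forms at the end oxygen, and O5-H5 breaks, so H5 passes from O5 to O6. O5 thus stands in two of these bonds, and so does H5. C2-O9 drops to a single bond in the same step. O9 stays on C2, O6 stays on O9, and the product carries formal charges on neither atom.

The product, `COC(=O)OC[C:2](COC(=O)OC)([O:9][OH:6])[OH:5]`, has four substituents on C2: the two methylene arms, a hydroxyl group made of O5 and its remaining hydrogen, and a hydroperoxy group running through O9 and O6 to H5. C2 thus goes from three neighbours to four. The carbonate groups and their methyl ends appear on the product side exactly as on the reactant side, and the drawn changes are confined to C2, O5, O6, O9 and H5. What remains to answer is where the saddle point stands between the two ends, the carbonyl oxide with its water molecule and the product, and the path followed down from the saddle point to both of them gives that position.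

At B3LYP-D3(BJ)/def2-SVP in the gas phase: electronic energies, counted from the complex of the two partners; a bond's progress is the share made of its change in Wiberg bond order between the path's two ends. The step has a barrier of 10.7 kcal/mol and a reaction energy of -31.0 kcal/mol. The saddle point has C2-O5 at 1.97 Å (bond order 0.37), O6-H5 at 1.51 Å (bond order 0.25) and O5-H5 at 1.06 Å (bond order 0.63). At the saddle point the three forming and breaking bonds have come 27% of their way on the mean; its class, 79 steps computed alike, has a median of 27%, with eight of ten from 20% to 32%: this step lies inside that span. Halved at the median of their reaction energies, -31.0 kcal/mol, these steps show a median of 23% at the saddle points of the more downhill half and of 29% in the other half: in this class the bonds have come less far at the saddle points of the more downhill steps; this step is of the more downhill half. Three classes, computed alike and ordered by their median reaction energies, each with that median and, behind it, the median of how far the bonds have come at its saddle points: a retro-Diels-Alder loss of dinitrogen from the bicyclic adduct of an azine and an alkene, 376 steps: -35.3 kcal/mol, 39%; this step's class, 79 steps: -31.0 kcal/mol, 27%; an uncatalysed transfer of two hydrogens from an alcohol to a carbonyl group, 133 steps: +6.0 kcal/mol, 51%. In this step's class the bonds have come within 7 points of the class's median in eight of ten or more of the steps: so much to allow for on a next step of the class; less far the more downhill that next step is.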